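I look at the drawing first: `CC1(C)CC2N(c3cccnc3)C(=C([C@H](C=2C(=O)C1)c1[c:4](n(nc1C)-c1ccc(Cl)cc1)[Cl:1])C#N)N.c1cc(cc[c:7]1[O-:5])F>>Cc1nn([c:4]([O:5][c:7]2ccc(F)cc2)c1[C@@H]1C(C#N)=C(N)N(C2=C1C(=O)CC(C)(C2)C)c1cnccc1)-c1ccc(cc1)Cl.[Cl-:1]`. The forecaster thought that C4 was only modestly activated. It reasoned that the five-membered ring was electron-rich overall, and it argued that no strong acceptor was conjugated with the reacting carbon.

The drawing shows an attack by an anion on a halogen-bearing aromatic carbon.

I read the bonds off the drawing. As drawn, C4-O5 forms and C4-Cl1 breaks, and chloride leaves as the second product.

Now I take up the forecaster's line. With such weak activation and a fairly good leaving group, the forecaster expected no stable addition intermediate. It expected one displacement, with a transition state like a stretched addition adduct. The oxygen should be well engaged there, and the C4-Cl1 bond should be stretched moderately. The forecaster judged the 4-fluorophenoxide a fairly stabilised and only moderately reactive nucleophile. In the gas phase the bare anion should bind strongly to the hydrogens of the amino group. Part of that binding would have to be given up to reach C4, and that should raise the barrier. The forecaster concluded with one figure for the barrier and one length for each bond.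

Now the calculation. I fix the frame: the zero is the two partners' complex, with gas-phase free energy (1 atm, 298 K, low modes treated after Grimme). Structures and energies were obtained with OrbMol v2, a neural network potential.

How high is the climb? The calculation returns a barrier that comes to 20.3 kcal/mol. The blind forecast of 27.0 kcal/mol for the barrier lies 6.7 kcal/mol over the calculated value. For the whole step, next comes a reaction energy of -25.6 kcal/mol from start to end of the path, where the products lie together as one complex. The start is one located arrangement of the partners, in one conformer, which need not be the lowest.

Now the bonds. How far have they changed at the transition state? The charges and the Wiberg bond orders are from GFN2-xTB. I weigh a bond order of 0.43 for C4-O5 in the transition state and a bond order of 0.85 for C4-Cl1. The oxygen's other bond has a bond order of 1.21 for C7-O5.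

I turn to the lengths. I take the breaking bond next. I read C4-Cl1 at 1.71 Å at the path's reactant end, then C4-Cl1 at 1.82 Å in the transition structure. The guess of 2.15 Å for C4-Cl1 is 0.33 Å longer than the calculated value.

Now the forming bond. I read C4-O5 at 1.35 Å at the product end of the path, then C4-O5 at 1.83 Å at the transition state. The guess of 1.85 Å for C4-O5 is 0.02 Å longer than the calculated value. The potential approximates ωB97M-V in def2-TZVPD. To agree with DFT on steps of this kind, the energy of the saddle point was lowered by three tenths of a kcal/mol.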